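Which bonds have to be made and broken in `CC(C)(C)[C:5]#[N+:4][CH-:2]/[C:6](C)=[N:1]/C>>CC(C)(C)[c:5]1[n:1](C)[c:6](C)[cH:2][n:4]1`? Read the labels and you find one bond to make, C5-N1, and none to break. N1 carries a methyl group and is double-bonded to C6, which carries a second methyl group. C5 carries the tert-butyl group and is triple-bonded to N4, the atom with the formal plus charge. N4 is joined to C2, the carbon with the formal minus charge, and C2 is joined to C6. Walk round that chain and you see that C5-N1 closes a five-membered ring of C5, N4, C2, C6 and N1. Three other bonds are drawn differently on the two sides: C5-N4 starts as a triple bond, C6-N1 as a double bond and C2-C6 as a single bond, and in `Cc1cnc(C(C)(C)C)n1C` all three are ring bonds of a molecule with no formal charges.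

As drawn, from left to right, this step is a ring closure of a C-imidoyl nitrile ylide to an imidazole.

Two questions are open. How high is the saddle point between these two structures? And how does that number move when you change what you count and how you compute it?

Let us settle the terms: unless something else is named, an energy here is an electronic energy at ωB97M-V/def2-TZVP on geometries from B3LYP-D3(BJ)/def2-SVP in the gas phase, and a barrier is counted from the reactant at its lowest located minimum. On that footing the calculation gives a 0.5 kcal/mol barrier in electronic energy above the reactant at its lowest located minimum at ωB97M-V/def2-TZVP//B3LYP-D3(BJ)/def2-SVP in the gas phase.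

That is the bare electronic energy, the bottom rung of a ladder. Zero-point energy is the vibrational energy that a molecule keeps even in its lowest vibrational state. Put it in and you arrive at a 0.4 kcal/mol barrier in electronic energy with zero-point energy above the reactant at its lowest located minimum at ωB97M-V/def2-TZVP//B3LYP-D3(BJ)/def2-SVP in the gas phase. What comes with the enthalpy? Mind the sign here: you get a -0.2 kcal/mol barrier in enthalpy above the reactant at its lowest located minimum at ωB97M-V/def2-TZVP//B3LYP-D3(BJ)/def2-SVP in the gas phase. Next is free energy. A harmonic treatment of the modes yields a 1.5 kcal/mol barrier in free energy (harmonic, 1 atm) above the reactant at its lowest located minimum at ωB97M-V/def2-TZVP//B3LYP-D3(BJ)/def2-SVP in the gas phase. And the low modes? Treated after Grimme, they bring you to a 1.1 kcal/mol barrier in free energy (low modes after Grimme, 1 atm) above the reactant at its lowest located minimum at ωB97M-V/def2-TZVP//B3LYP-D3(BJ)/def2-SVP in the gas phase. What about the standard state? With the other one you find a 1.5 kcal/mol barrier in free energy (harmonic, 1 M) above the reactant at its lowest located minimum at ωB97M-V/def2-TZVP//B3LYP-D3(BJ)/def2-SVP in the gas phase and a 1.1 kcal/mol barrier in free energy (low modes after Grimme, 1 M) above the reactant at its lowest located minimum at ωB97M-V/def2-TZVP//B3LYP-D3(BJ)/def2-SVP in the gas phase.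

You can walk the same ladder at the level that produced the geometries. Going from electronic energy to electronic energy with zero-point energy at B3LYP-D3(BJ)/def2-SVP in the gas phase moves the barrier, counted from the reactant at its lowest located minimum, by 0.1 kcal/mol, which counts as about the same. Going from electronic energy to enthalpy at B3LYP-D3(BJ)/def2-SVP in the gas phase moves the barrier, counted from the reactant at its lowest located minimum, by 0.6 kcal/mol, which counts as about the same. Going from electronic energy to free energy (low modes after Grimme, 1 atm) at B3LYP-D3(BJ)/def2-SVP in the gas phase moves the barrier, counted from the reactant at its lowest located minimum, by 0.6 kcal/mol, which counts as about the same. Going from electronic energy to free energy (low modes after Grimme, 1 M) at B3LYP-D3(BJ)/def2-SVP in the gas phase moves the barrier, counted from the reactant at its lowest located minimum, by 0.6 kcal/mol, which counts as about the same.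

Now keep the structures as they are and swap only the level. The barrier in electronic energy above the reactant at its lowest located minimum in the gas phase, always with the saddle point and the minima on both sides as optimised at B3LYP-D3(BJ)/def2-SVP, comes to 1.1 kcal/mol at B3LYP-D3(BJ)/def2-SVP, 1.2 kcal/mol at M06-2X/6-31G(d), 0.9 kcal/mol at ωB97X-D/def2-SVP and 0.5 kcal/mol at ωB97M-V/def2-TZVP. How far does each new level move the number from where the geometries were made? In electronic energy in the gas phase, the change from B3LYP-D3(BJ)/def2-SVP to M06-2X/6-31G(d)//B3LYP-D3(BJ)/def2-SVP moves the barrier, counted from the reactant at its lowest located minimum, by 0.1 kcal/mol, which counts as about the same. In electronic energy in the gas phase, the change from B3LYP-D3(BJ)/def2-SVP to ωB97X-D/def2-SVP//B3LYP-D3(BJ)/def2-SVP moves the barrier, counted from the reactant at its lowest located minimum, by 0.2 kcal/mol, which counts as about the same.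

Where does the step lead? The step has a reaction energy of -57.6 kcal/mol in electronic energy between the minima at the two ends of the path at B3LYP-D3(BJ)/def2-SVP in the gas phase. It also has a reaction energy of -63.8 kcal/mol in electronic energy between the minima at the two ends of the path at ωB97M-V/def2-TZVP//B3LYP-D3(BJ)/def2-SVP in the gas phase.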